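`Cl[C:4]1=[CH:3]C[CH:8]=[CH:6]1.CC/[CH:5]=[N:7]/C`

What does the group on C5 of the imine do to the barrier of its ring-forming addition to a chlorinated diene, and which other quantity changes from member to member along with that barrier?

The position that varies is C5, the imine carbon, and the groups tried on it are ethyl, propyl, 3-furyl and cyclopropyl. The ethyl member is drawn as `Cl[C:4]1=[CH:3]C[CH:8]=[CH:6]1.CC/[CH:5]=[N:7]/C>>CC[C@H:5]1[C@@H:8]2C[C@@H:3]([C:4](Cl)=[CH:6]2)[N:7]1C`. Every member starts from the same diene, `Cl[C:4]1=[CH:3]C[CH:8]=[CH:6]1`, in which chlorine stands on C4, and every imine carries a methyl group on N7. In each member C8-C5 forms and C3-N7 forms, and the six atoms C3, C4, C6, C8, C5 and N7 make up the new ring. The methylene carbon of the diene stays as a one-carbon bridge between C3 and C8. In the same step C6-C4 rises to a double bond. C8-C6 drops to a single bond, C4-C3 drops to a single bond, and C5-N7 drops to a single bond.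

The varied group stands directly on C5, a reacting atom, the one that takes up the new bond to C8. The imines as drawn fall into two sets. Ethyl and propyl are open chains, in `CC/[CH:5]=[N:7]/C` and `CCC/[CH:5]=[N:7]/C`. The other two put a ring on C5: `C/N=C/c1ccoc1` bears a five-membered ring holding one oxygen, and `C/N=C/C1CC1` a three-membered ring of carbon atoms.

How high is the climb to the transition state for each group? For the energies, what follows is electronic energy at ωB97M-V/def2-TZVP on geometries from B3LYP-D3(BJ)/def2-SVP in the gas phase, with each barrier counted from the separated molecules, wherever nothing else is named. Taking the two open chains side by side, the barrier in electronic energy above the separated molecules at ωB97M-V/def2-TZVP//B3LYP-D3(BJ)/def2-SVP in the gas phase for the ethyl member, 27.8 kcal/mol, and that for the propyl member, 27.2 kcal/mol, are about the same. For the two groups that bear a ring, the barrier in electronic energy above the separated molecules at ωB97M-V/def2-TZVP//B3LYP-D3(BJ)/def2-SVP in the gas phase for the 3-furyl member, 27.5 kcal/mol, and that for the cyclopropyl member, 28.5 kcal/mol, are about the same. The whole set covers a range of 1.3 kcal/mol between the lowest and the highest value of the barrier in electronic energy above the separated molecules at ωB97M-V/def2-TZVP//B3LYP-D3(BJ)/def2-SVP in the gas phase in the series.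

Does the reaction energy change from member to member along with the barrier? The products all hold the same ring skeleton and differ at C5 alone. In rising order of the reaction energy in electronic energy between the separate, relaxed molecules of the two sides at ωB97M-V/def2-TZVP//B3LYP-D3(BJ)/def2-SVP in the gas phase: the cyclopropyl member, -16.1 kcal/mol, and the ethyl member, -15.8 kcal/mol, and the propyl member, -15.6 kcal/mol, and the 3-furyl member, -15.1 kcal/mol, about the same.

The next quantity is the length of the new bonds at the transition state. How long is the new bond at nitrogen in each member? In rising order of the length of C3-N7 at the transition state: the 3-furyl member, 1.88 Å; the cyclopropyl member, 2.03 Å; the propyl member, 2.08 Å, and the ethyl member, 2.09 Å, about the same. And the new carbon-carbon bond? The optimised structures have C8-C5 at 2.12 Å at the transition state of the ethyl member and C8-C5 at 2.12 Å at the transition state of the propyl member. The ring-bearing members have C8-C5 at 2.15 Å at the transition state of the cyclopropyl member and C8-C5 at 2.40 Å at the transition state of the 3-furyl member.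

Lengths leave open how much of each bond's change has been made. For that measure, by bond order is meant the Wiberg bond order in the IAO basis, at B3LYP-D3(BJ)/def2-SVP. How far has C8-C5 come at the transition state? In rising order of the share of its change in bond order that C8-C5 has made at the transition state: the 3-furyl member, 33%; the cyclopropyl member, 45%, and the ethyl member, 47%, and the propyl member, 47%, about the same. And C3-N7? In rising order of the share of its change in bond order that C3-N7 has made at the transition state: the ethyl member, 43%, and the propyl member, 43%, and the cyclopropyl member, 46%, about the same; the 3-furyl member, 55%.

How do the two new bonds compare within each member? C8-C5 and C3-N7 are about equally far along at the transition state of the ethyl member, and C8-C5 and C3-N7 are about equally far along at the transition state of the propyl member. C3-N7 and C8-C5 are about equally far along at the transition state of the cyclopropyl member. For the ring with oxygen, at the transition state of the 3-furyl member, C8-C5 is less advanced than C3-N7. Where on the path does the transition state lie? The transition state is central in all four members.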